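Two bonds have to be made in `COC(=O)[N-:8]/[N+:1](C)=[N:9]/C.CC(=O)O[CH:4]=[CH2:7]>>COC(=O)[N:8]1[N:1](C)[N:9](C)[C@@H:4](OC(C)=O)[CH2:7]1`: N9-C4 and N8-C7. Nothing comes apart outright: N9-N1 drops to a single bond, and C4-C7 drops to a single bond.

The step drawn here, read from left to right, is a 1,3-dipolar cycloaddition of an azimine to an alkene.

Take the azimine, `C/[N:9]=[N+:1](\C)[N-:8]C(=O)OC`, atom by atom. Three nitrogens stand in a chain, with N1 in the middle between N8 and N9. N1 carries a methyl group and the formal positive charge. N8 carries the formal negative charge and the methoxycarbonyl group. N9 carries the second methyl group. The alkene, `[CH2:7]=[CH:4]OC(C)=O`, has two different ends: C4 carries the acetoxy group, and C7 is a bare methylene end. The drawing joins C4 to N9 and C7 to N8.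

The product, `COC(=O)N1C[C@H](OC(C)=O)N(C)N1C`, is a saturated five-membered ring made of three nitrogens in a row and two carbons. Each of its nitrogens keeps the group it came with, and the acetoxy group stays on its carbon. The path in this calculation is the exo one, with acetoxy as the reference group.

Now to the path, starting from the reactant end. Throughout, the level is B3LYP-D3(BJ)/def2-SVP in the gas phase and the energies are given in electronic energy, unless something else is named; a barrier is counted from the complex of the two partners. In the same way, by bond order is meant the Wiberg bond order in the IAO basis.

The atoms to watch are N9 and C4, and with them N8 and C7. 1% into the stretch of the path in which the bonds change, the electronic energy at B3LYP-D3(BJ)/def2-SVP in the gas phase stands at 5.4 kcal/mol above the complex of the two partners; N9-C4 is 2.63 Å long (bond order 0.06), N8-C7 is 2.68 Å long (0.05).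

Where does the transition state lie? The transition state comes at 49% of the stretch of the path in which the bonds change.

How high is the climb to it? The calculation gives a barrier of 14.1 kcal/mol in electronic energy above the complex of the two partners at B3LYP-D3(BJ)/def2-SVP in the gas phase. Beside it stands a barrier of 16.9 kcal/mol in electronic energy above the complex of the two partners at ωB97M-V/def2-TZVP//B3LYP-D3(BJ)/def2-SVP in the gas phase.

How far have the bond changes come at that saddle point? Judged by how far the bond changes have come, the transition state is early.

Over the stretch as a whole, along the path the bonds change in one stage.

Back to N9-C4 and N8-C7, now at the close of that stretch. 100% into the stretch of the path in which the bonds change, the electronic energy at B3LYP-D3(BJ)/def2-SVP in the gas phase stands at 22.3 kcal/mol below the complex of the two partners; N9-C4 is 1.55 Å long (bond order 0.96), N8-C7 is 1.52 Å long (0.94).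

At 100% of that stretch the path is not yet at its end: the energy there lies 9.1 kcal/mol above the minimum at the product end of the path. The step as a whole comes with a -31.4 kcal/mol reaction energy in electronic energy between the minima at the two ends of the path at B3LYP-D3(BJ)/def2-SVP in the gas phase.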